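In `O=C(C1CC1)[C@@H]1C[C@@H:3]2[CH:9]=[N:5][C@H:4]1[N:1]=[N:6]2>>O=C(C1CC1)[C@@H]1C[CH:3]=[CH:9][N:5]=[CH:4]1.[N:6]#[N:1]`, the bonds that have to break are C3-N6 and N1-C4. As drawn, from left to right, this step is a retro-Diels-Alder loss of dinitrogen from the bicyclic adduct of an azine and an alkene. The left side is one bicyclic molecule with C3 and C4 as its bridgehead carbons. Three bridges of two atoms each join them: N6 and N1, linked by a double bond; C9 and N5, also linked by a double bond; and a pair of carbons, of which the methylene stands on C3 and the ring carbon bearing the cyclopropyl ketone stands on C4. Each bridgehead also carries one hydrogen, and each is a stereocentre as drawn. The right side holds two molecules. One is dinitrogen, `[N:6]#[N:1]`. The other, `O=C(C1CC1)[C@H]1[CH:4]=[N:5][CH:9]=[CH:3]C1`, is a six-membered ring with one ring nitrogen and a cyclopropyl ketone on its saturated ring carbon. In that ring, C3-C9 rises to a double bond, C4-N5 rises to a double bond, and N5-C9 drops to a single bond. N6-N1 rises to a triple bond. Every pair of atoms bonded on the right is already bonded on the left, and neither C3 nor C4 is a stereocentre in the product. Only the level of the energy changes: the geometries are those of B3LYP-D3(BJ)/def2-SVP; the comparison is of electronic energies in the gas phase; reaction energies are differences between the separate, relaxed molecules of the two sides. This step's reaction energy reads -34.0 kcal/mol at B3LYP/def2-SVP and -28.8 kcal/mol at B3LYP-D3(BJ)/def2-SVP, a shift of +5.2 kcal/mol. For this class (538 counted steps), the median shift is +5.4 kcal/mol and eight of ten fall between +4.8 kcal/mol and +5.9 kcal/mol; this step is among those counted and lies inside that span. On a further step of the class, the estimate of the reaction energy at B3LYP-D3(BJ)/def2-SVP is the value at B3LYP/def2-SVP plus 5.4 kcal/mol, allowing 0.6 kcal/mol, that span's farthest reach from its median; such a margin covers the move from one level to the other and says nothing of the error left at the second. This step by the rule: -34.0 kcal/mol plus 5.4 kcal/mol comes to -28.6 kcal/mol; at B3LYP-D3(BJ)/def2-SVP the calculation gives -28.8 kcal/mol; 0.2 kcal/mol apart, inside the margin.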